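Bonds to make and break, straight from `CCOC(C)(C)[C:9]#[CH:3].C1CO[BH:2]O1>>CCOC(C)(C)[C:9](=[CH2:3])[B:2]1OCCO1`: C9-B2 forms, C3-H2 forms, B2-H2 breaks. As drawn, from left to right, this step is a hydroboration of an alkyne by a free monomeric borane, boron and hydrogen adding to one side over four centres. Atoms to track: C9 and C3 from the alkyne, B2 and H2 from the borane. The alkyne partner is `[CH:3]#[C:9]C(C)(C)OCC`, a terminal alkyne with C3 at the open end, carrying one hydrogen. C9, the inner alkyne carbon, is joined to a quaternary carbon that has two methyl groups and an ethoxy group on it. The borane partner is `[BH:2]1OCCO1`, a five-membered ring of one boron, two oxygens and two carbons. Its boron, B2, is bonded to both ring oxygens and carries H2. Neither molecule has a formal charge as drawn. In the product `[CH2:3]=[C:9]([B:2]1OCCO1)C(C)(C)OCC`, C9-C3, triple in the alkyne, is drawn double; C9 now bears the boron ring and the quaternary carbon, and C3 is a terminal methylene, with the former H2 as one of its two hydrogens. Barriers from the separated molecules, in electronic energy, in the gas phase, on geometries optimised at B3LYP-D3(BJ)/def2-SVP. This step's barrier is 32.6 kcal/mol at M06-2X/def2-TZVP and 31.9 kcal/mol at ωB97M-V/def2-TZVP: it moves by -0.7 kcal/mol. The median move among 126 steps of its class computed alike is -0.7 kcal/mol; between -1.6 kcal/mol and -0.2 kcal/mol fall eight of ten moves: this step lies inside that span. Here the allowance outweighs the class's median move, -0.7 kcal/mol; the class's median added to the barrier at M06-2X/def2-TZVP estimates the barrier at ωB97M-V/def2-TZVP for a next step computed alike, 0.9 kcal/mol being the allowance: in the class itself that held for eight of ten or more of the steps. Taken as it is, this step's barrier at M06-2X/def2-TZVP misses the one at ωB97M-V/def2-TZVP by 0.7 kcal/mol; the class's median added gives a sum of 31.9 kcal/mol, 0.0 kcal/mol away: within the allowance. This step is itself among the 126 steps counted.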